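The reaction as drawn, `C1CC[CH:3]=[C:5]([CH:7]=[CH2:1])C1.c1ccc([CH:2]=[S:8])cc1>>c1ccc([C@@H:2]2[CH2:1][CH:7]=[C:5]3CCCC[C@H:3]3[S:8]2)cc1`, has a phenyl group and one hydrogen on C2, the carbon doubly bonded to S8, and a methylene end at C1, the outer carbon of a vinyl group. The step drawn here, read from left to right, is a hetero-Diels-Alder reaction of a diene with a thiocarbonyl compound. The diene `[CH2:1]=[CH:7][C:5]1=[CH:3]CCCC1` is a cyclohexene ring that bears this vinyl group on C5. C5 is doubly bonded to C3, a ring carbon with one hydrogen, and C7, the inner vinyl carbon, has one hydrogen and a double bond to C1. Of the two double bonds of the diene, one lies inside the ring and the other outside it. The remaining four ring atoms are methylene groups. The partner `[S:8]=[CH:2]c1ccccc1` offers its thiocarbonyl atoms C2 and S8. The right-hand side holds one product, `[CH:7]1=[C:5]2CCCC[C@H:3]2[S:8][C@H:2](c2ccccc2)[CH2:1]1`. Two bonds are new there: C1-C2 forms between the methylene end and the phenyl-bearing carbon, and C3-S8 forms between the ring carbon and sulfur. C2-S8 drops to a single bond, C1-C7 drops to a single bond, and C5-C3 drops to a single bond. C7-C5 rises to a double bond. The new ring holds six atoms, one sulfur and five carbons: S8, C2, C1, C7, C5 and C3. It is fused to the carbocycle through the shared bond C5-C3. C2 now carries the phenyl group, one hydrogen, C1 and S8, and C3 carries one hydrogen, S8, C5 and a ring methylene group. Both are drawn as stereocentres. By reaction energy is meant the difference between the separate, relaxed molecules of the two sides; both levels are run on one set of geometries, from B3LYP-D3(BJ)/def2-SVP; all energies are electronic energies in the gas phase. This step's reaction energy reads -35.6 kcal/mol at B3LYP-D3(BJ)/def2-SVP and -39.7 kcal/mol at ωB97M-V/def2-TZVP: the reaction energy shifts by -4.1 kcal/mol. For this class (160 counted steps), the same change of level shifts the reaction energy by -3.8 kcal/mol in the median, by -5.9 kcal/mol to -1.6 kcal/mol in eight of ten; this step, one of those counted, lies inside that span. On a further step of the class, take 3.8 kcal/mol off the value at B3LYP-D3(BJ)/def2-SVP, and the result estimates that step's reaction energy at ωB97M-V/def2-TZVP, with a margin of 2.2 kcal/mol, as far as that span reaches from the median; the margin tells how well the one level can stand in for the other in this class, not how accurate either is; in this class the margin exceeds half of the median shift (2.2 kcal/mol against 3.8 kcal/mol): eight of ten counted steps shift the same way, by anything from -5.9 kcal/mol to -1.6 kcal/mol, so the rule gives the direction rather than the size. This step by the rule: -35.6 kcal/mol less 3.8 kcal/mol comes to -39.4 kcal/mol, against -39.7 kcal/mol at ωB97M-V/def2-TZVP, a gap of 0.3 kcal/mol, inside the margin; taken over unchanged, the value at B3LYP-D3(BJ)/def2-SVP would lie 4.1 kcal/mol from the one at ωB97M-V/def2-TZVP.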